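Notes for later, starting at the reacting atoms. In the hydrazone `C/[CH:3]=[N:7]\N`, C3 carries a methyl group and one hydrogen, and its double-bond partner N7 carries an amino group with two hydrogens. In the formamide `C[NH:5][CH:6]=O`, N5 carries a methyl group and one hydrogen, and its neighbour C6 is the formyl carbon, with one hydrogen and a double bond to oxygen. Drawn as one reaction: `C/[CH:3]=[N:7]\N.C[NH:5][CH:6]=O>>C[CH:3]([N:7](N)[NH:5]C)[CH:6]=O`. The bonds that change in this step: a carbon-carbon bond forms, a nitrogen-nitrogen bond forms, a carbon-nitrogen bond breaks and a carbon-nitrogen double bond becomes a single bond; the members of its class, steps that start from two molecules, drawn from a public data set and recomputed here, share this pattern. Membership goes by the changing bonds and by which of them share an atom, not by what else the molecules bear; the largest member has 10 non-hydrogen atoms. C6-C3 forms, joining the formyl carbon to the imine carbon of the hydrazone. N5-N7 forms, joining the methylamino nitrogen to the imine nitrogen. N5-C6 breaks, and that is the amide bond of the formamide. C3-N7 drops to a single bond. At the saddle point, C3, N7, N5 and C6 form a ring of four atoms. In the product `C[CH:3]([N:7](N)[NH:5]C)[CH:6]=O`, C3 now bears the formyl group beside its methyl group, its hydrogen and N7, and N7 bears N5 beside its amino group, which makes a new chain of three nitrogens. Barriers from the separated molecules, in electronic energy, in the gas phase, on geometries optimised at B3LYP-D3(BJ)/def2-SVP. Between M06-2X/def2-TZVP and ωB97M-V/def2-TZVP this step's barrier moves by -1.5 kcal/mol: from 67.1 kcal/mol to 65.6 kcal/mol. Over 44 steps of the class, computed alike, that change has a median of -1.7 kcal/mol; its middle eight tenths run from -2.5 kcal/mol to -0.9 kcal/mol: this step lies inside that span. For a next step of this class computed alike, add the class's median to its barrier at M06-2X/def2-TZVP and allow 0.8 kcal/mol either way for the barrier at ωB97M-V/def2-TZVP: of the steps counted, eight of ten or more bear that out. Taken as it is, this step's barrier at M06-2X/def2-TZVP misses the one at ωB97M-V/def2-TZVP by 1.5 kcal/mol; the class's median added gives a sum of 65.4 kcal/mol, 0.2 kcal/mol away: within the allowance. The 44 steps counted include this step.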